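In `O=[c:2]1[o:1][n:6][c:9](-[c:3]2cccc(-c3ccccn3)c2)[o:8]1` the five-membered ring runs C2, O1, N6, C9, O8. C2 bears the exocyclic carbonyl oxygen and is bonded to both ring oxygens, O1 and O8. N6 is bonded to O1 and carries no substituent, and C9 carries the aryl ring through C3. That aryl ring has a pyridyl group meta to C3. The reaction as drawn is `O=[c:2]1[o:1][n:6][c:9](-[c:3]2cccc(-c3ccccn3)c2)[o:8]1>>O=[C:2]=[O:1].c1ccc(-c2ccc[c:3]([N:6]=[C:9]=[O:8])c2)nc1`. As drawn, from left to right, this step is a loss of carbon dioxide from a dioxazolone to an isocyanate (the Lossen type). C2-O8, N6-O1 and C3-C9 break, and C3-N6 forms, so the aryl ring ends up on N6. O1-C2 rises to a double bond, and so does C9-O8. C2 leaves with O1 and the carbonyl oxygen, while N6, C9 and O8 remain on the aryl ring as the isocyanate.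

The forecaster reasoned that the weak nitrogen-oxygen bond should ease the step. Several bonds would have to reorganise at once, and the aryl group would have to swing over to the nitrogen. The forecaster argued that forming carbon dioxide and a cumulated isocyanate from a ring with a nitrogen-oxygen single bond should be strongly exothermic.

How high is the climb? The level is ωB97M-V/def2-TZVP//B3LYP-D3(BJ)/def2-SVP in the gas phase, the energies are given in electronic energy and a barrier is counted from the reactant at its lowest located minimum, unless something else is named. The saddle point of this step presents a 45.2 kcal/mol barrier above the reactant at its lowest located minimum, in electronic energy at ωB97M-V/def2-TZVP//B3LYP-D3(BJ)/def2-SVP in the gas phase. The blind forecast of 33.0 kcal/mol for the barrier in electronic energy above the reactant at its lowest located minimum at ωB97M-V/def2-TZVP//B3LYP-D3(BJ)/def2-SVP in the gas phase proved 12.2 kcal/mol too low.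

The same saddle point can be read at other levels. Level after level on the same structures (the saddle point and the minima on both sides, from B3LYP-D3(BJ)/def2-SVP), the barrier in electronic energy above the reactant at its lowest located minimum in the gas phase reads 42.3 kcal/mol at B3LYP-D3(BJ)/def2-SVP, 41.1 kcal/mol at B3LYP-D3(BJ)/6-31G(d), 37.8 kcal/mol at B3LYP-D3(BJ)/def2-TZVP and 45.2 kcal/mol at ωB97M-V/def2-TZVP. The next question is how far the other levels move from the one that supplied the geometries. With B3LYP-D3(BJ)/def2-SVP as the reference, B3LYP-D3(BJ)/6-31G(d)//B3LYP-D3(BJ)/def2-SVP gives a barrier, counted from the reactant at its lowest located minimum, that is 1.2 kcal/mol lower, in electronic energy in the gas phase. With B3LYP-D3(BJ)/def2-SVP as the reference, B3LYP-D3(BJ)/def2-TZVP//B3LYP-D3(BJ)/def2-SVP gives a barrier, counted from the reactant at its lowest located minimum, that is 4.5 kcal/mol lower, in electronic energy in the gas phase.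

The step leads on to carbon dioxide and the isocyanate. The path closes with a reaction energy that comes to -40.2 kcal/mol between the minima at the two ends of the path, in electronic energy at ωB97M-V/def2-TZVP//B3LYP-D3(BJ)/def2-SVP in the gas phase. The calculation also holds a reaction energy that comes to -45.3 kcal/mol between the minima at the two ends of the path, in electronic energy at B3LYP-D3(BJ)/def2-SVP in the gas phase. The two sides then show a reaction energy that comes to -37.8 kcal/mol between the separate, relaxed molecules of the two sides, in electronic energy at ωB97M-V/def2-TZVP//B3LYP-D3(BJ)/def2-SVP in the gas phase. The blind forecast of -58.0 kcal/mol for the reaction energy in electronic energy between the separate, relaxed molecules of the two sides at ωB97M-V/def2-TZVP//B3LYP-D3(BJ)/def2-SVP in the gas phase proved 20.2 kcal/mol too low.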